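Notes to self on the bromonitrile oxide addition, starting at the reactant end, where every bond is still as drawn. The two partners are `Br[C:4]#[N+:9][O-:2]` and `CC(=O)OC[CH:5]=[C:6](C)C`. In the first, C4 carries the bromine and is triply bonded to N9, which has a formal positive charge and holds O2 with its formal negative charge. In the second, C5 and C6 share a double bond; C5 has one hydrogen and the methylene group that leads to the acetate, and C6 has two methyl groups.

The product is `CC(=O)OC[C@@H:5]1[O:2][N:9]=[C:4](Br)[C:6]1(C)C`. Reading it against the reactants: C4-C6 forms, and O2-C5 forms. Those two new bonds close a five-membered ring made of C5, O2, N9, C4 and C6. Inside that ring C4-N9 drops to a double bond, and C6-C5 drops to a single bond. The bromine stays on C4, the methyl groups stay on C6, and the acetate side chain is untouched. At the transition state the reacting atoms form a ring of five atoms.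

Questions to carry along the path. Does it go through in a single pass or is there a stop on the way? Where in the bond-changing stretch does the transition state lie? How high is it? Where does each of the two new bonds reach its midpoint?

Conventions, so I do not trip over them later: the bond orders are of Wiberg's kind, in the IAO basis and the charges are IAO charges. Also, what follows is electronic energy at B3LYP-D3(BJ)/def2-SVP in the gas phase wherever nothing else is named, with each barrier counted from the complex of the two partners.

On the overall form of the profile, the path runs in one stage. As for the top of it, the transition state lies at 28% of the stretch of the path in which the bonds change, and judged by how far the bond changes have come, the transition state is early. For the height, the path's own level yields a barrier in electronic energy above the complex of the two partners at B3LYP-D3(BJ)/def2-SVP in the gas phase that comes to 12.4 kcal/mol. The single-point refinement on the same geometry has a barrier in electronic energy above the complex of the two partners at ωB97M-V/def2-TZVP//B3LYP-D3(BJ)/def2-SVP in the gas phase that comes to 15.9 kcal/mol.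

Now walk past the top and look at the two contacts that close the ring, carbon to carbon on one side and oxygen to carbon on the other. Around the middle of the stretch, 51% into the stretch of the path in which the bonds change, the electronic energy at B3LYP-D3(BJ)/def2-SVP in the gas phase stands at 6.4 kcal/mol above the complex of the two partners; C4-C6 is 2.01 Å long (bond order 0.55), O2-C5 is 2.16 Å long (0.43).

The midpoints of the two new bonds are the thing to pin down here. In the computed bond orders, C4-C6 is half changed at 46% of the stretch of the path in which the bonds change, while O2-C5 is half changed at 54% of that stretch.

What remains is the product end. Things to check there: what lengths the two ring-closing bonds have reached, what their bond orders are, and where the energy stands relative to the starting complex. Close to the finish, 97% into the stretch of the path in which the bonds change, the electronic energy at B3LYP-D3(BJ)/def2-SVP in the gas phase stands at 31.2 kcal/mol below the complex of the two partners; C4-C6 is 1.59 Å long (bond order 0.93), O2-C5 is 1.66 Å long (0.82).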